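`COC[C:2](C)(C)[C:9](=[O:8])[N-:6][Br:3]`

Does the new C2-N6 bond trail the two bonds that break, or does it keep pace with them? The reaction as drawn is `COC[C:2](C)(C)[C:9](=[O:8])[N-:6][Br:3]>>COC[C:2](C)(C)[N:6]=[C:9]=[O:8].[Br-:3]`. As drawn, from left to right, this step is a Hofmann rearrangement of an N-haloamide anion to an isocyanate and a halide ion.

The anion carries its formal charge on N6, which holds Br3 and is joined to the carbonyl carbon C9. C2 is a quaternary carbon: it bears two methyl groups, a methoxymethyl group and C9. As drawn, C2-N6 forms, C2-C9 breaks and N6-Br3 breaks, with bromine leaving as bromide. C2 thereby moves from C9 to N6 and keeps its three other groups, while C9-N6 rises to a double bond. Does the path pass through an intermediate, or do all these changes share one saddle point, and where does that point lie? The path runs in one stage, and this is a central transition state.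

In the reactant, the optimised structure has C2-C9 measuring 1.57 Å at the reactant end of the path and N6-Br3 measuring 1.96 Å. The saddle point has C2-N6 at 2.21 Å and C2-C9 at 1.82 Å and N6-Br3 at 2.53 Å at the transition state. How far has each bond come there? In what follows, the charges are IAO charges and the bond orders are of Wiberg's kind, in the IAO basis, at B3LYP-D3(BJ)/ma-def2-SVP (with p functions on hydrogen). C2-N6 stands at 22% of its change in bond order at the transition state, C2-C9 stands at 43% of its change in bond order, and N6-Br3 stands at 63% of its change in bond order. Along the path C2-N6 lags behind C2-C9, and along the path C2-N6 lags behind N6-Br3. What of the two bonds from C9 that remain in the product? The saddle point carries a C9-N6 bond order of 1.79 at the transition state and a C9-O8 bond order of 1.59.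

Where does the negative charge stand as N6-Br3 stretches? The anion holds a charge of -0.57 e on N6 at the reactant end of the path beside a charge of -0.11 e on Br3. The saddle point holds a charge of -0.37 e on N6 at the transition state beside a charge of -0.68 e on Br3.

How high is the barrier, and where does the step end? Here, energies are given in electronic energy at ωB97M-V/def2-TZVP//B3LYP-D3(BJ)/ma-def2-SVP (with p functions on hydrogen) in a conductor-like polarizable continuum model of water and a barrier is counted from the minimum at the reactant end of the path, unless something else is named; the geometries were optimised in that medium too. The calculation gives an 18.7 kcal/mol barrier at ωB97M-V/def2-TZVP//B3LYP-D3(BJ)/ma-def2-SVP (with p functions on hydrogen) in a conductor-like polarizable continuum model of water, in electronic energy, above the minimum at the reactant end of the path. The step ends with a -43.6 kcal/mol reaction energy at ωB97M-V/def2-TZVP//B3LYP-D3(BJ)/ma-def2-SVP (with p functions on hydrogen) in a conductor-like polarizable continuum model of water, in electronic energy, between the minima at the two ends of the path.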